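`C[CH:3]([O:9][NH2:6])[CH:7](C)C`

I start with the ring. Five atoms carry the change: H6, N6, O9, C3 and C7. I walk round it in `C[CH:3]([O:9][NH2:6])[CH:7](C)C`. H6 sits on N6. N6 is bonded to O9. O9 is bonded to C3. C3 is bonded to C7. Only the gap between C7 and H6 is open in the reactant, and at the saddle point these five reacting atoms form the ring.

Now the bookkeeping. The bond C7-H6 forms. The bond N6-H6 breaks. The bond C3-C7 breaks. That cuts the molecule in two. C7 leaves with its two methyl groups and with H6, and that fragment is `CCC`. The rest keeps N6, O9 and C3 in a chain, drawn as `[H]/[N:6]=[O+:9]/[CH-:3]C`, with a formal positive charge on O9 and a formal negative charge on C3. I commit to this reading: one hydrogen moves from nitrogen to carbon, and one carbon-carbon bond is given up in the same step.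

How high is the climb to that five-membered saddle point? And how does the number move when the level changes while the structures stay as optimised? I need a convention before any energy: what follows is electronic energy at B3LYP-D3(BJ)/def2-SVP in the gas phase wherever nothing else is named, with each barrier counted from the minimum at the reactant end of the path.

I take the geometry's own level as the starting mark. The calculation gives a barrier of 76.9 kcal/mol in electronic energy above the minimum at the reactant end of the path at B3LYP-D3(BJ)/def2-SVP in the gas phase. For the other end of the path it gives a reaction energy in electronic energy between the minima at the two ends of the path at B3LYP-D3(BJ)/def2-SVP in the gas phase that comes to 52.2 kcal/mol.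

Next I keep the basis set and leave out the dispersion term. The calculation gives a barrier of 77.1 kcal/mol in electronic energy above the minimum at the reactant end of the path at B3LYP/def2-SVP//B3LYP-D3(BJ)/def2-SVP in the gas phase. As for the shift, going from B3LYP-D3(BJ)/def2-SVP to B3LYP/def2-SVP//B3LYP-D3(BJ)/def2-SVP, in electronic energy in the gas phase, moves the barrier, counted from the minimum at the reactant end of the path, by 0.2 kcal/mol, which counts as about the same. The products then come with a reaction energy in electronic energy between the minima at the two ends of the path at B3LYP/def2-SVP//B3LYP-D3(BJ)/def2-SVP in the gas phase that comes to 50.1 kcal/mol.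

Then the third level on the same structures. The calculation gives a barrier of 85.2 kcal/mol in electronic energy above the minimum at the reactant end of the path at ωB97M-V/def2-TZVP//B3LYP-D3(BJ)/def2-SVP in the gas phase. It also gives a reaction energy in electronic energy between the minima at the two ends of the path at ωB97M-V/def2-TZVP//B3LYP-D3(BJ)/def2-SVP in the gas phase that comes to 59.6 kcal/mol. What is the shift against the starting mark? Here going from B3LYP-D3(BJ)/def2-SVP to ωB97M-V/def2-TZVP//B3LYP-D3(BJ)/def2-SVP, in electronic energy in the gas phase, raises the barrier, counted from the minimum at the reactant end of the path, by 8.3 kcal/mol.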